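Two neutral molecules on the left and two ions on the right: that was the forecaster's first thought on seeing `C(n1c2cc(Br)ccc2cc1)C[N:6]1CCN(CCC1)C1CCCCC1.[CH3:2][Cl:7]>>Brc1ccc2ccn(CC[N@@+:6]3([CH3:2])CCCN(C4CCCCC4)CC3)c2c1.[Cl-:7]`. What happens here is a substitution of halide by a tertiary amine. N6 stands in a seven-membered ring and also bears a two-carbon chain to the indole nitrogen, while the second ring nitrogen bears the cyclohexyl group. N6-C2 forms and C2-Cl7 breaks, and Cl7 leaves as chloride.

The forecaster reasoned that the transition state would rely only on attraction between the growing ammonium centre and the departing chloride and on the polarisability of the substrate. It reasoned that three alkyl substituents would make N6 a good donor and would stabilise the positive charge. The large substrate should also lower the barrier compared with a small amine. It thought that attraction between the two partners would pull the transition state down as well.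

For the geometry, the forecaster reasoned that an uphill charge separation would have a late transition state. It expected the carbon-chlorine bond to be clearly stretched and the forming bond to be fairly advanced. The forecaster thought that a good tertiary amine would make the transition state slightly earlier than for ammonia, with the forming bond a bit longer.

Both geometries and energies were obtained with OrbMol v2 (a neural network potential). Counting starts at the separated molecules, with gas-phase electronic energy, where nothing else is named. The calculation yields a barrier that comes to 25.7 kcal/mol. The blind forecast of 21.0 kcal/mol for the barrier lay 4.7 kcal/mol too low. The path began from a single starting conformer.

The geometry around C2 comes next, and the computed saddle point has an angle N6-C2-Cl7 of 179° at the saddle point. GFN2-xTB supplied charges and Wiberg bond orders. The same structure carries a bond order of 0.41 for N6-C2 at the transition state, beside a bond order of 0.51 for C2-Cl7.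

The reactant side has a C2-Cl7 separation of 1.79 Å at the path's start, and the saddle point has C2-Cl7 measuring 2.32 Å in the transition structure. The guess of 2.40 Å for C2-Cl7 lay 0.08 Å too long. For the other changing bond, the product has N6-C2 of length 1.50 Å at the end of the path, and the saddle point has N6-C2 measuring 1.94 Å at the saddle. The guess of 1.97 Å for N6-C2 turned out 0.03 Å too long. The potential stands in for ωB97M-V with def2-TZVPD.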